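The question is which bonds change in `N#CC[N:1]=[N+:8]=[N-:5].CC(=O)N[C:4](C)=[CH2:3]>>CC(=O)N[C@@:4]1(C)[N:5]=[N:8][N:1](CC#N)[CH2:3]1` and how high the barrier of this step is.

On the azide `N#CC[N:1]=[N+:8]=[N-:5]`, N1 carries a cyanomethyl group: a methylene bonded to N1 on one side and to the cyano group on the other. N1 is joined by a double bond to N8, which bears the formal positive charge, and N8 is joined by a double bond to the end atom N5, which bears the formal negative charge. On the alkene `[CH2:3]=[C:4](C)NC(C)=O`, C3 is a methylene end with two hydrogens and no other group. C4, at the other end of the double bond, carries a methyl group and the nitrogen of an acetamide group.

The azide brings a chain of three nitrogens ending in N1 and N5, and the alkene brings two carbons, so a ring can close across them. The product `CC(=O)N[C@:4]1(C)[CH2:3][N:1](CC#N)[N:8]=[N:5]1` shows which end goes to which: N1 is bonded to C3, and N5 is bonded to C4. The methylene end of the alkene thus meets the nitrogen that bears the cyanomethyl group, and the carbon with the methyl and amide groups meets the terminal nitrogen. The product's ring has five members, in the order C4, N5, N8, N1, C3. No bond breaks as drawn, and every atom stays joined to its old neighbours. N8-N5 is drawn double on both sides of the arrow. In the product, N1 has three single bonds, to N8, to C3 and to the methylene of the cyanomethyl group, and the formal charges of the azide are gone.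

Energies are electronic, at B3LYP-D3(BJ)/def2-SVP; the barrier is counted from the complex of the two partners; each number in a solvent rests on single points at the gas-phase geometries and is set against the gas phase; 0.5 kcal/mol or less counts as about the same. At the saddle point the reacting atoms form a ring of five atoms. For this step the calculation gives a barrier of 23.8 kcal/mol in the gas phase. In acetonitrile the conductor-like model lowers the barrier by 1.2 kcal/mol and SMD lowers it by 1.9 kcal/mol. C4 carries its methyl group and the amide nitrogen on both sides of the arrow. In toluene the conductor-like model lowers the barrier by 0.6 kcal/mol and SMD lowers it by 1.6 kcal/mol. Of the two solvents in the conductor-like model, acetonitrile gives the lower barrier, by 0.6 kcal/mol. The cyano group is joined to N1 through the methylene on both sides of the arrow. The charges are IAO charges. The labelled atoms are the three azide nitrogens N1, N8 and N5 and the two alkene carbons C3 and C4, and at them N1-C3 forms, N5-C4 forms, N1-N8 drops to a single bond and C3-C4 drops to a single bond. The labelled atoms bear 0.35 e less charge, whatever its sign, at the transition state than at the reactant end of the path. In every 100 steps computed alike whose labelled atoms bear over 0.10 e less charge, signs aside, at the transition state, acetonitrile in the conductor-like model lowers the barrier in 31, raises it in 33 and leaves it about the same in 36: this step belongs to the 31 with the lower barrier; in SMD acetonitrile lowers this step's barrier.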